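In `CC(C)[C:6](=O)[O:7]/[C:4](C)=[CH:5]\[C:2](C(F)(F)F)=[O:9]>>CC(C)[C:6](=O)[O:9]/[C:2](C(F)(F)F)=[CH:5]\[C:4](C)=[O:7]`, which bonds have to be made and broken as the acyl group passes from one oxygen to the other, and how high is the barrier?

Let us take the bond list slowly. O9-C6 forms and O7-C6 breaks. Those two are the whole of the bond making and breaking, and the rest of the work is a change of bond order along the chain between the two oxygens. C2-C5 rises to a double bond, and C4-O7 rises to a double bond. O9-C2 drops to a single bond, and C5-C4 drops to a single bond.

Now read the left-hand structure atom by atom, so that those four changes have a place. C6 is the carbonyl carbon of the acyl group. It carries an isopropyl group and its own doubly bonded oxygen, which has no label and stays as drawn on both sides. C6 is joined through O7 to C4, and C4 also bears a methyl group. C4 is doubly bonded to C5, a carbon with one hydrogen. C5 is joined to C2, which bears the trifluoromethyl group and is doubly bonded to O9. So the chain runs O7, C4, C5, C2, O9, with an oxygen at each end. In the drawing, O7 and C2 stand on the same side of the C4-C5 double bond.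

The right-hand structure has that chain with its roles swapped. C6 is now bonded to O9, C2 is doubly bonded to C5, and C4 is doubly bonded to O7 as a carbonyl carbon with its methyl group. O9 and C4 stand on the same side of the C2-C5 double bond. The oxygen that carried the acyl group has become a carbonyl oxygen, and the carbonyl oxygen at the far end has become the ester oxygen.

Energies are electronic, at B3LYP-D3(BJ)/def2-SVP; the barrier is counted from the minimum at the reactant end of the path; each number in a solvent rests on single points at the gas-phase geometries and is set against the gas phase; 0.5 kcal/mol or less counts as about the same. The acyl transfer comes out with a barrier of 12.2 kcal/mol in the gas phase. For acetonitrile, the conductor-like model raises the barrier by 1.2 kcal/mol; SMD raises it by 1.0 kcal/mol. For toluene, the conductor-like model raises the barrier by 0.7 kcal/mol; SMD raises it by 0.4 kcal/mol: the second counts as about the same as in the gas phase. Acetonitrile and toluene leave the barrier about where the other does, 0.5 kcal/mol apart, both in the conductor-like model. The charges are IAO charges. The labelled atoms are O7, C4, C5, C2 and O9 of the chain and C6 of the acyl group as drawn, and at them O9-C6 forms, O7-C6 breaks, C2-C5 and C4-O7 rise to double bonds, and O9-C2 and C5-C4 drop to single bonds. At the transition state the labelled atoms bear 0.16 e more charge, signs aside, than at the reactant end of the path. In every 100 steps computed alike whose labelled atoms bear over 0.10 e more charge, signs aside, at the transition state, acetonitrile in the conductor-like model lowers the barrier in 73, raises it in 7 and leaves it about the same in 20: this step belongs to the 7 with the higher barrier; in SMD acetonitrile raises this step's barrier.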